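`CC(=O)[N-:4][N+:1](C)=[CH2:5].N#CC[CH:9]=[CH2:3]`

C5-C9 and N4-C3 are the two bonds you have to make, and this is the reaction that asks for them: `CC(=O)[N-:4][N+:1](C)=[CH2:5].N#CC[CH:9]=[CH2:3]>>CC(=O)[N:4]1[N:1](C)[CH2:5][C@@H:9](CC#N)[CH2:3]1`. The step drawn here, read from left to right, is a 1,3-dipolar cycloaddition of an azomethine imine to an alkene. What do you have on the left? One molecule, `[CH2:5]=[N+:1](C)[N-:4]C(C)=O`, is the dipole, a chain of the three atoms N4, N1 and C5. N4 carries the acetyl group and a formal negative charge. N1 carries a methyl group and a formal positive charge, and C5 is a methylene end, joined to N1 by a double bond. The other molecule, `[CH2:3]=[CH:9]CC#N`, is the alkene, with its double bond between C9 and C3. C3 is a methylene end, and C9 holds one hydrogen and the cyanomethyl group. And on the right? A single molecule, `CC(=O)[N:4]1[CH2:3][C@H:9](CC#N)[CH2:5][N:1]1C`, whose atoms carry no formal charge. What is new in it? C5-C9 forms between the methylene end of the dipole and the alkene carbon that holds the cyanomethyl group. N4-C3 forms between the negatively charged nitrogen and the methylene end of the alkene, and a five-membered ring of N4, N1, C5, C9 and C3 closes. What is gone? Nothing breaks outright: C5-N1 drops to a single bond, and C9-C3 drops to a single bond. C9 is now a stereocentre, drawn with one definite configuration. Energies, geometries and harmonic frequencies alike come from B3LYP-D3(BJ)/def2-SVP, gas phase; in this class two molecules become one; a reaction energy here is the product side's energy less the reactant side's, taken between the separate, relaxed molecules of the two sides. For this step the calculation gives a reaction energy of -47.6 kcal/mol in electronic energy and of -42.7 kcal/mol with zero-point energy: its correction is +4.9 kcal/mol. The correction is a change in zero-point energy, the energy that every vibration keeps even at absolute zero: one molecule made from two has more vibrations than the two had together. Class aside, over 22,029 computed steps in which two molecules become one, none larger than 28 non-hydrogen atoms, around a median of +4.5 kcal/mol, four in five of the corrections lie from +3.4 kcal/mol to +5.6 kcal/mol; so a step of no known class is estimated by its electronic reaction energy plus 4.5 kcal/mol, with 1.1 kcal/mol as the margin. That count is mostly of cycloadditions, though, and a whole class of any kind can lie outside its margin. Counting this class alone, 238 steps give a median correction of +4.7 kcal/mol, four in five between +4.3 kcal/mol and +5.1 kcal/mol; this step's own correction lies inside that range. With the class known, add 4.7 kcal/mol to a further step's electronic reaction energy to get the one with zero-point energy, with a margin of 0.4 kcal/mol, that range's farthest reach from its median; it is the correction's spread that the margin measures: how accurate the reaction energy is at this level is another matter. On this step the coarser rule gives -43.1 kcal/mol against -42.7 kcal/mol computed: 0.4 kcal/mol apart, inside the coarser rule's margin of 1.1 kcal/mol. By the class's median, -47.6 kcal/mol plus 4.7 kcal/mol, the estimate for this step is -42.9 kcal/mol: a gap of 0.2 kcal/mol to the computed -42.7 kcal/mol, inside the class's margin of 0.4 kcal/mol; of the two the class's rule lands nearer.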